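Student: Which atoms of these two molecules change their partners in this step?

Tutor: Read the groups at the reacting atoms off the drawing: `N#Cc1cccc([C:9]#[CH:2])c1.C[S:7][OH:8]>>C[S@:7](/[CH:2]=[CH:9]/c1cccc(C#N)c1)=[O:8]`. The step drawn here, read from left to right, is a syn addition of a sulfenic acid to an alkyne over five centres, giving the vinyl sulfoxide.

The left side holds two molecules. One, `[CH:2]#[C:9]c1cccc(C#N)c1`, is a benzene ring with a cyano group and an ethynyl group meta to each other. C9 is the inner alkyne carbon, bonded to the ring; C2 is the terminal alkyne carbon and bears one hydrogen. The other, `C[S:7][OH:8]`, is the sulfenic acid: S7 carries a methyl group and O8, and O8 carries H8. The right side holds one molecule, `C[S@@:7](=[O:8])/[CH:2]=[CH:9]/c1cccc(C#N)c1`, the vinyl sulfoxide, in which S7 carries the methyl group, O8 and C2. Two bonds are new: C2-S7 forms, joining the sulfur to the terminal carbon, and C9-H8 forms at the inner carbon. O8-H8 breaks, as H8 passes from O8 to C9. C9-C2 drops from a triple to a double bond. The sulfur-oxygen bond, single on the left, is double on the right. C9 carries the ring and the former H8, and C2 carries S7 and its one hydrogen.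

Reaction energies are differences between the separate, relaxed molecules of the two sides; the comparison is of electronic energies in the gas phase; both levels are run on one set of geometries, from B3LYP-D3(BJ)/def2-SVP. At M06-2X/def2-TZVP this step's reaction energy is -28.7 kcal/mol; at ωB97M-V/def2-TZVP it is -31.5 kcal/mol: a shift of -2.8 kcal/mol. For this class (289 counted steps), shifts run from -3.4 kcal/mol to -2.6 kcal/mol in eight cases of ten, with a median of -2.9 kcal/mol; this step, one of those counted, lies inside that span. On a further step of the class, take 2.9 kcal/mol off the value at M06-2X/def2-TZVP, and the result estimates its reaction energy at ωB97M-V/def2-TZVP; the margin is 0.5 kcal/mol, that span's farthest reach from its median; what the margin covers is the shift's spread among the counted steps, not the error of either level. Worked on this step, -28.7 kcal/mol less 2.9 kcal/mol makes -31.6 kcal/mol; the calculation at ωB97M-V/def2-TZVP has -31.5 kcal/mol, 0.1 kcal/mol away, inside the margin.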